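Start at the reactant end of the path, with the structure as drawn: `CC[C:2]1=[CH:9][C@H:1]([SiH3:4])[CH:7]=[CH:5]1`. The ring has five carbon atoms. C1 carries the silyl group through Si4, plus one hydrogen. C2 carries the ethyl group, and C9 stands between C1 and C2. On the other side of C1 comes C7, then C5, and C5 is bonded to C2. The two drawn double bonds are C2-C9 and C7-C5.

Now the whole step: `CC[C:2]1=[CH:9][C@H:1]([SiH3:4])[CH:7]=[CH:5]1>>CC[C:2]1=[CH:5][C@@H:7]([SiH3:4])[CH:1]=[CH:9]1`. On the right-hand side the silyl group stands on C7, and C1 carries its hydrogen alone. The drawn double bonds there are C1-C9 and C5-C2. Note to self, reading the two sides against each other: Si4-C7 forms. Si4-C1 breaks. C1-C9 rises to a double bond. C5-C2 rises to a double bond. C7-C5 drops to a single bond. C2-C9 drops to a single bond. That makes one bond formed and one broken, both at Si4, with C7 and C1 as ring neighbours. The ethyl group stays on C2 on both sides, the silyl group stays whole, and C7 has one hydrogen on both sides as well.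

The step drawn here, read from left to right, is a [1,5]-sigmatropic shift of a silyl group around a cyclopentadiene ring.

Conventions for everything below: energies are given in electronic energy at B3LYP-D3(BJ)/def2-SVP in the gas phase, unless something else is named, and a barrier is counted from the minimum at the reactant end of the path. Also, bond orders are Wiberg bond orders in the IAO basis.

So, what is open? How many stages does the path have? The path has a single stage. Where does the transition state lie? The transition state lies at 50% of the stretch of the path in which the bonds change, and judged by how far the bond changes have come, the transition state is central. And how do Si4-C7 and Si4-C1 stand at that point? At 50% of the stretch of the path in which the bonds change the electronic energy at B3LYP-D3(BJ)/def2-SVP in the gas phase is 14.6 kcal/mol above the minimum at the reactant end of the path, with Si4-C7 at 2.15 Å (bond order 0.43), Si4-C1 at 2.15 Å (0.43). How high is the barrier? The calculation gives a barrier in electronic energy above the minimum at the reactant end of the path at B3LYP-D3(BJ)/def2-SVP in the gas phase that comes to 14.6 kcal/mol, beside a barrier in electronic energy above the minimum at the reactant end of the path at ωB97M-V/def2-TZVP//B3LYP-D3(BJ)/def2-SVP in the gas phase that comes to 13.3 kcal/mol. Where along the stretch does each of the two silicon bonds stand at the middle of its change? Si4-C7 reaches half of its change at 50% of the stretch of the path in which the bonds change, and Si4-C1 reaches half of its change at 50% of that stretch.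

Now Si4 again, with C7 and C1 as its two partners: at 100% of the stretch of the path in which the bonds change the electronic energy at B3LYP-D3(BJ)/def2-SVP in the gas phase is 2.4 kcal/mol above the minimum at the reactant end of the path, with Si4-C7 at 1.93 Å (bond order 0.78), Si4-C1 at 2.58 Å (0.07).

At 100% of that stretch the path is not yet at its end: the energy there lies 2.4 kcal/mol above the minimum at the product end of the path. The computed balance of the step is a 0.0 kcal/mol reaction energy in electronic energy between the minima at the two ends of the path at B3LYP-D3(BJ)/def2-SVP in the gas phase.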